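`CO[C:9](=[CH2:5])/[CH:2]=[C:1](/Cl)[CH3:6]`

Two bonds concern us on this board, H6-C5 and H6-C6, and we write the step out in full: `CO[C:9](=[CH2:5])/[CH:2]=[C:1](/Cl)[CH3:6]>>CO/[C:9]([CH3:5])=[CH:2]/[C:1](Cl)=[CH2:6]`. Reading from left to right, H6-C6 breaks and H6-C5 forms, so H6 leaves the methyl carbon C6 and arrives on the methylene end C5. The step drawn here, read from left to right, is a [1,5]-sigmatropic hydrogen shift.

Let us walk along the chain between those two carbons. C6 sits on C1, which also carries the chlorine. C1 is double-bonded to C2, C2 is joined to C9, C9 carries the methoxy group, and C9 is double-bonded to C5. On the right-hand side of the drawing, C1-C2 drops to a single bond and C2-C9 rises to a double bond. C6-C1 rises to a double bond and C9-C5 drops to a single bond. The chlorine and the methoxy group stay on their carbons.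

We take the saddle point and the minima on both sides as optimised at B3LYP-D3(BJ)/def2-SVP, and every other level here is a single point on those structures. Two things are open. What happens to the barrier when we leave the geometry's own level? And how high is the saddle point at each level we have?

For the energies, what follows is electronic energy at B3LYP-D3(BJ)/def2-SVP in the gas phase, with each barrier counted from the reactant at its lowest located minimum, wherever nothing else is named.

We begin with the level that changes both the functional and the basis set. Going from B3LYP-D3(BJ)/def2-SVP to M06-2X/def2-TZVP//B3LYP-D3(BJ)/def2-SVP, in electronic energy in the gas phase, raises the barrier, counted from the reactant at its lowest located minimum, by 3.6 kcal/mol. Next comes the level that keeps the basis set and changes the functional. Going from B3LYP-D3(BJ)/def2-SVP to PBE0-D3(BJ)/def2-SVP//B3LYP-D3(BJ)/def2-SVP, in electronic energy in the gas phase, lowers the barrier, counted from the reactant at its lowest located minimum, by 1.6 kcal/mol.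

Now the second question, the height of the saddle point itself. In the calculation, keeping the structures of the saddle point and of the minima on both sides as B3LYP-D3(BJ)/def2-SVP gave them, the barrier in electronic energy above the reactant at its lowest located minimum in the gas phase is 35.9 kcal/mol at B3LYP-D3(BJ)/def2-SVP, 39.5 kcal/mol at M06-2X/def2-TZVP and 34.3 kcal/mol at PBE0-D3(BJ)/def2-SVP.

What about the two ends of the step, with the former H6 on C5 and the double bonds moved? The calculation has a reaction energy of 1.1 kcal/mol in electronic energy between the reactant and the product, each at its lowest located minimum at B3LYP-D3(BJ)/def2-SVP in the gas phase. Beside it on the board we write a reaction energy of 0.1 kcal/mol in electronic energy between the reactant and the product, each at its lowest located minimum at M06-2X/def2-TZVP//B3LYP-D3(BJ)/def2-SVP in the gas phase. The remaining entry is a reaction energy of 1.0 kcal/mol in electronic energy between the reactant and the product, each at its lowest located minimum at PBE0-D3(BJ)/def2-SVP//B3LYP-D3(BJ)/def2-SVP in the gas phase.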